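In `C[O:6][CH2:5][C:3](C)(N)[CH2:8]O>>C[O:6][C:3](C)(N)[CH2:5][CH2:8]O` the bonds C5-C8 and C3-O6 have to be made and the bonds C3-C8 and C5-O6 broken. The class of this step gathers steps that start from one molecule, drawn from two public data sets and recomputed alike, in each of which, as here, a carbon-carbon bond forms, a carbon-oxygen bond forms, a carbon-carbon bond breaks and a carbon-oxygen bond breaks. Of a structure only the changing bonds, and which of them have an atom in common, decide on membership; 10 non-hydrogen atoms is the largest member's size. The reactant `C[O:6][CH2:5][C:3](C)(N)[CH2:8]O` is an open-chain amino alcohol that also carries a methyl ether. Its centre is C3, a carbon with four non-hydrogen neighbours: a methyl group, an amino group and the two methylene carbons C5 and C8. C5 carries the methoxy oxygen O6, whose other partner is a methyl group, and C8 carries a hydroxyl group. Across the step the methoxy group passes from C5 to C3, and the hydroxymethyl group passes from C3 to C5. At the saddle point the reacting atoms C3, C5, O6 and C8 form a ring of four atoms. The product `C[O:6][C:3](C)(N)[CH2:5][CH2:8]O` is again an open chain: C3 now bears the methoxy oxygen O6 beside the amino nitrogen, and C5 now bears C8 with its hydroxyl group. Counted from the minimum at the reactant end of the path: electronic energies, gas phase, geometries from B3LYP-D3(BJ)/def2-SVP throughout. The barrier of this step: 87.5 kcal/mol at B3LYP-D3(BJ)/def2-SVP; 92.1 kcal/mol at ωB97M-V/def2-TZVP; the move, +4.6 kcal/mol. Among the 95 steps of its class computed alike the median move is +4.9 kcal/mol; between +1.5 kcal/mol and +8.1 kcal/mol lie eight of ten: this step lies inside that span. For a next step computed alike expect the barrier at ωB97M-V/def2-TZVP within 3.4 kcal/mol of its barrier at B3LYP-D3(BJ)/def2-SVP plus the class's median: of the steps counted, eight of ten or more bear that out. With nothing added this step's barriers at B3LYP-D3(BJ)/def2-SVP and at ωB97M-V/def2-TZVP lie 4.6 kcal/mol apart; the sum with the median, 92.4 kcal/mol, is 0.3 kcal/mol off, within the allowance. This step is itself among the 95 steps counted.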